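Question: what does the barrier of this step come to at two levels of theory, where does it stand among the steps of its class, and what allowance does that give for a next step of the class? The drawing `C/[C:9](=[CH:2]/O)[NH:7]C.[H]/[N:6]=[CH:8]/O>>C/[C:9]([CH:2](O)[CH:8](O)[NH2:6])=[N:7]/C` puts a hydroxy group on C2, a methyl group and the nitrogen N7 on C9, a methyl group and H7 on N7, a hydroxy group and one hydrogen on C8, and one hydrogen besides H7's future place on N6. What changes in this step is this: a carbon-carbon bond forms, a hydrogen-nitrogen bond forms, a hydrogen-nitrogen bond breaks, a carbon-nitrogen single bond becomes a double bond, a carbon-carbon double bond becomes a single bond and a carbon-nitrogen double bond becomes a single bond; the class of this step holds steps that start from two molecules, taken from a public data set and computed anew, that share one pattern of such changes with it. The sorting looks at the changing bonds and at which of them share an atom, at nothing beyond in the molecules; the members hold up to 10 non-hydrogen atoms. The molecule `C[NH:7]/[C:9](C)=[CH:2]\O` is an enamine and also an enol, with C2 and C9 joined by the carbon-carbon double bond; `[H]/[N:6]=[CH:8]/O` is an imine, with C8 and N6 joined by the carbon-nitrogen double bond. C2-C8 forms, joining the two hydroxy-bearing carbons. H7 leaves N7 for N6: N7-H7 breaks and N6-H7 forms. C2-C9 drops to a single bond, C9-N7 rises to a double bond, and C8-N6 drops to a single bond. At the saddle point the reacting atoms C2, C8, N6, H7, N7 and C9 form a ring of six atoms. In the product `C/[N:7]=[C:9](/C)[CH:2](O)[CH:8]([NH2:6])O`, C9 is an imine carbon, and C8 bears an amino group built on N6 alongside its hydroxy group. On geometries from B3LYP-D3(BJ)/def2-SVP throughout: electronic energies in the gas phase, with barriers from the separated molecules. From B3LYP-D3(BJ)/def2-SVP to ωB97M-V/def2-TZVP this step's barrier goes from 28.9 kcal/mol to 36.9 kcal/mol: by +8.0 kcal/mol. For that change the class's median is +8.2 kcal/mol over 34 steps computed alike; eight of ten lie between +6.6 kcal/mol and +9.2 kcal/mol; this step lies inside that span. For a next step computed alike expect the barrier at ωB97M-V/def2-TZVP within 1.6 kcal/mol of its barrier at B3LYP-D3(BJ)/def2-SVP plus the class's median: in the class itself that held for eight of ten or more of the steps. Taken as it is, this step's barrier at B3LYP-D3(BJ)/def2-SVP misses the one at ωB97M-V/def2-TZVP by 8.0 kcal/mol; the sum with the median, 37.1 kcal/mol, is 0.2 kcal/mol off, within the allowance. This step is itself among the 34 steps counted.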